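Which bonds change in `C1[N:3](CCNC1)C[C@@H](COc1c(C)cccc1C)O.[CH3:4][Cl:6]>>C1[N+:3]([CH3:4])(CCNC1)C[C@@H](COc1c(cccc1C)C)O.[Cl-:6]`? N3-C4 forms and C4-Cl6 breaks. In the reactants these atoms lie in two separate molecules: N3 belongs to the substrate, while C4 and Cl6 belong to the chloromethane.

In kind, the step is a substitution of halide by a tertiary amine.

What sits on the reacting atoms? The substrate has a ring of six members, two of them nitrogen. N3 is one of these two, and it carries two ring carbons and a side-chain methylene: three carbons and no hydrogen. The other ring nitrogen bears a hydrogen and is unchanged in the drawing. Beyond the methylene comes a carbon bearing a hydroxyl group, then a second methylene and an ether oxygen on a benzene ring, with a methyl group on each ring carbon next to the oxygen. C4 carries three hydrogens and Cl6.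

What do the products look like? N3 holds four carbons and a formal positive charge, and Cl6 has become a chloride ion. Two neutral reactants have given two ions.

How do the three reacting atoms line up at the transition state? The optimised structure shows an angle N3-C4-Cl6 of 177° at the saddle point.

How long are the two changing bonds there? For comparison, the calculation yields C4-Cl6 of length 1.79 Å at the reactant end of the path and N3-C4 at 1.49 Å at the product end. Beside these stand lengths of 1.93 Å for N3-C4 and 2.33 Å for C4-Cl6 at the transition state.

How far has each bond changed in that structure? GFN2-xTB provided charges and Wiberg bond orders. The saddle point has N3-C4 with a bond order of 0.43 in the transition structure and C4-Cl6 with a bond order of 0.50.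

Which partner gives electrons, and which receives them? The substrate has given up charge at the saddle point, and the chloromethane has taken up charge at the saddle point.

How high is the step? Both energies and geometries stem from a neural network potential, OrbMol v2. For the energies, the measure is gas-phase electronic energy, from the complex of both partners, if nothing else is said. The computed step has a 27.7 kcal/mol barrier. The path was followed from one starting conformer. The potential imitates ωB97M-V in def2-TZVPD.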